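`FC(F)(F)c1ccc([N:1]=[N+:4]=[N-:3])cc1.c1cc([C:5]#[CH:7])ccn1>>FC(F)(F)c1ccc(-[n:1]2[n:4][n:3][cH:7][c:5]2-c2ccncc2)cc1`

`C[Si](C)(C)[N:1]=[N+:4]=[N-:3].c1cc([C:5]#[CH:7])ccn1>>C[Si](C)(C)[n:1]1[n:4][n:3][cH:7][c:5]1-c1ccncc1`

One class holds both reactions shown: taken from left to right as drawn, either one is a 1,3-dipolar cycloaddition of an azide to an alkyne.

In both reactions the alkyne on the left-hand side is the same molecule: C5 carries a pyridine ring, attached opposite the ring nitrogen, and the terminal carbon C7 carries a hydrogen. Beside it stands an organic azide, a chain of three nitrogen atoms, N1, N4 and N3, drawn with a formal positive charge on N4 and a formal negative charge on N3. The right-hand side of each reaction is a single molecule, a triazole, whose five-membered ring consists of N1, N4, N3, C7 and C5. Two new bonds close this ring in both reactions, N1-C5 and N3-C7. C5 and C7, triply bonded on the left-hand side, are ring neighbours on the right-hand side, and the formal charges on N4 and N3 are gone. The one group that is changed is the substituent on N1: the 4-(trifluoromethyl)phenyl member has a 4-(trifluoromethyl)phenyl group there, bound through a ring carbon, and the trimethylsilyl member has a trimethylsilyl group, bound through silicon. On each side of each reaction this group sits directly on N1, an atom whose bonds change. In the triazole, N1 stands between N4 and C5, which places the group next to C5 and its pyridine ring.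

Structures are not part of the comparison: reactants and products are those optimised at B3LYP-D3(BJ)/def2-SVP for both levels; lower means further towards the negative; at 1.0 kcal/mol or less apart, two reaction energies are too close to call; neither the kind of energy nor the medium changes: each number is an electronic reaction energy in the gas phase; for both members the reaction energy is taken between the separate, relaxed molecules of the two sides, right-hand side less left-hand side.

The reaction energies at M06-2X/def2-TZVP are -65.8 kcal/mol (the 4-(trifluoromethyl)phenyl member) and -61.9 kcal/mol (the trimethylsilyl member); the difference comes to 3.9 kcal/mol, and the lower value belongs to the 4-(trifluoromethyl)phenyl member.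

For the reaction energy at ωB97M-V/def2-TZVP the calculation returns -70.0 kcal/mol for the 4-(trifluoromethyl)phenyl member and -66.0 kcal/mol for the trimethylsilyl member; the 4-(trifluoromethyl)phenyl member's reaction energy is the lower of the two, by 4.0 kcal/mol.

The trimethylsilyl member's reaction energy less the 4-(trifluoromethyl)phenyl member's equals the energy of an exchange on paper, in which the trimethylsilyl member's reaction runs forwards and the 4-(trifluoromethyl)phenyl member's backwards.

The shifts from M06-2X/def2-TZVP to ωB97M-V/def2-TZVP are -4.2 kcal/mol (the 4-(trifluoromethyl)phenyl member) and -4.1 kcal/mol (the trimethylsilyl member); the difference was +3.9 kcal/mol and becomes +4.0 kcal/mol: a change of 0.1 kcal/mol.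

For 420 pairs from 327 reactions of the class, by size, reaction energies shift by 3.4 kcal/mol in the median and differences change by 0.2 kcal/mol; eight in ten differences change by no more than 0.4 kcal/mol; 291 pairs can be ranked at M06-2X/def2-TZVP, and at ωB97M-V/def2-TZVP the ranking is unchanged in 268, reversed in none and lost, as too close, in 23; this pair is part of that count.

On a further pair from this class, the difference at M06-2X/def2-TZVP is kept as the estimate at ωB97M-V/def2-TZVP, with 0.4 kcal/mol either way covering eight cases out of ten; in 268 of the 291 ranked pairs the lower member stays the same; one reaction energy alone shifts by 3.4 kcal/mol in the median, at least double the 0.2 kcal/mol of a difference; whether either level is right in itself, these counts do not say.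

Held against that rule, this pair's difference changes by 0.1 kcal/mol, within the rule's 0.4 kcal/mol; and the 4-(trifluoromethyl)phenyl member keeps the lower reaction energy from M06-2X/def2-TZVP to ωB97M-V/def2-TZVP.

How often such an estimate holds was counted on some computed cases of the class; for further cases it may hold less often.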